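`COC/[N:7]=[CH:1]/[N:5](C)[C:3](C)=O`

Look at the two nitrogens first. N5 carries a methyl group and an acetyl group, whose carbonyl carbon is C3. N7 carries a methoxymethyl group and stands double-bonded to C1, the carbon between the two nitrogens, which bears one hydrogen. Here is the step as drawn: `COC/[N:7]=[CH:1]/[N:5](C)[C:3](C)=O>>COC[N:7](/[CH:1]=[N:5]/C)[C:3](C)=O`. The step drawn here, read from left to right, is a 1,3-shift of an acyl group between the two nitrogens of an amidine.

What must change? The bond C3-N7 forms and the bond C3-N5 breaks. In the drawing, N5-C1 rises to a double bond and C1-N7 drops to a single bond. Between the two ends stands one saddle point. How high is it? And when somebody quotes you "the barrier" of this step, which number do you get? Does the answer shift with the kind of energy, with the level, with the medium?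

The level is ωB97M-V/def2-TZVP//B3LYP-D3(BJ)/def2-SVP in the gas phase and the energies are given in electronic energy, unless something else is named; a barrier is counted from the reactant at its lowest located minimum. For this step the calculation finds a 40.4 kcal/mol barrier in electronic energy above the reactant at its lowest located minimum at ωB97M-V/def2-TZVP//B3LYP-D3(BJ)/def2-SVP in the gas phase.

Zero-point energy is the vibrational energy a molecule keeps even in its lowest quantum state. With that term included, the step shows a 38.8 kcal/mol barrier in electronic energy with zero-point energy above the reactant at its lowest located minimum at ωB97M-V/def2-TZVP//B3LYP-D3(BJ)/def2-SVP in the gas phase. Enthalpy comes next, and you read a 38.6 kcal/mol barrier in enthalpy above the reactant at its lowest located minimum at ωB97M-V/def2-TZVP//B3LYP-D3(BJ)/def2-SVP in the gas phase. What about free energy? There the calculation arrives at a 39.3 kcal/mol barrier in free energy (harmonic, 1 atm) above the reactant at its lowest located minimum at ωB97M-V/def2-TZVP//B3LYP-D3(BJ)/def2-SVP in the gas phase. Change the treatment of the low modes and you have a 39.2 kcal/mol barrier in free energy (low modes after Grimme, 1 atm) above the reactant at its lowest located minimum at ωB97M-V/def2-TZVP//B3LYP-D3(BJ)/def2-SVP in the gas phase. Change the standard state as well and the step stands at a 39.2 kcal/mol barrier in free energy (low modes after Grimme, 1 M) above the reactant at its lowest located minimum at ωB97M-V/def2-TZVP//B3LYP-D3(BJ)/def2-SVP in the gas phase.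

Now keep the geometries and change the method. With the saddle point and the minima on both sides kept as optimised at B3LYP-D3(BJ)/def2-SVP, the barrier in electronic energy above the reactant at its lowest located minimum in the gas phase comes to 38.9 kcal/mol at B3LYP-D3(BJ)/def2-SVP, 39.2 kcal/mol at B3LYP-D3(BJ)/6-31G(d), 42.2 kcal/mol at M06-2X/6-31G(d), 42.8 kcal/mol at M06-2X/def2-TZVP and 40.4 kcal/mol at ωB97M-V/def2-TZVP. What does each change do against the level of the geometries? In electronic energy in the gas phase, the change from B3LYP-D3(BJ)/def2-SVP to B3LYP-D3(BJ)/6-31G(d)//B3LYP-D3(BJ)/def2-SVP moves the barrier, counted from the reactant at its lowest located minimum, by 0.3 kcal/mol, which counts as about the same. In electronic energy in the gas phase, the change from B3LYP-D3(BJ)/def2-SVP to M06-2X/6-31G(d)//B3LYP-D3(BJ)/def2-SVP raises the barrier, counted from the reactant at its lowest located minimum, by 3.3 kcal/mol, and in electronic energy in the gas phase, the change from B3LYP-D3(BJ)/def2-SVP to M06-2X/def2-TZVP//B3LYP-D3(BJ)/def2-SVP raises the barrier, counted from the reactant at its lowest located minimum, by 3.9 kcal/mol.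

And the medium? Going from the gas phase to a conductor-like polarizable continuum model of acetonitrile at B3LYP-D3(BJ)/def2-SVP, in electronic energy, lowers the barrier, counted from the reactant at its lowest located minimum, by 1.7 kcal/mol, and going from the gas phase to the SMD (solvation model based on density) continuum model of acetonitrile at B3LYP-D3(BJ)/def2-SVP, in electronic energy, lowers the barrier, counted from the reactant at its lowest located minimum, by 1.7 kcal/mol. Then toluene: going from the gas phase to a conductor-like polarizable continuum model of toluene at B3LYP-D3(BJ)/def2-SVP, in electronic energy, moves the barrier, counted from the reactant at its lowest located minimum, by 0.9 kcal/mol, which counts as about the same, while going from the gas phase to the SMD (solvation model based on density) continuum model of toluene at B3LYP-D3(BJ)/def2-SVP, in electronic energy, lowers the barrier, counted from the reactant at its lowest located minimum, by 1.3 kcal/mol.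

Where does the step lead? The path ends with a reaction energy in electronic energy between the minima at the two ends of the path at B3LYP-D3(BJ)/def2-SVP in the gas phase that comes to -1.6 kcal/mol. The step comes out with a reaction energy in electronic energy between the minima at the two ends of the path at ωB97M-V/def2-TZVP//B3LYP-D3(BJ)/def2-SVP in the gas phase that comes to -1.0 kcal/mol.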